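`Clc1cccc([C:7]#[N+:1][CH-:8][C:9]2=[C:6]([CH3:5])CCC2)c1`

Take the reactant and start at C7 with me. It carries a benzene ring with a chlorine on it, and a triple bond joins it to the positively charged N1. Next to N1 sits C8, which has a formal negative charge and one hydrogen. C8 is bonded to C9, a member of a five-membered ring. C9 is double-bonded to its ring neighbour C6, and C6 carries the methyl carbon C5, which holds H5. Here is the step as drawn: `Clc1cccc([C:7]#[N+:1][CH-:8][C:9]2=[C:6]([CH3:5])CCC2)c1>>Clc1cccc(/[CH:7]=[N:1]/[CH:8]=[C:9]2/CCC[C:6]2=[CH2:5])c1`

The step drawn here, read from left to right, is a [1,6] shift of hydrogen from a methyl group, cis to the dipole on the far carbon of the vinyl group, to the nitrile carbon of a C-vinyl nitrile ylide, giving a 2-azatriene.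

What must change? You can read that off the two sides. The new bond is H5-C7, and H5-C5 breaks. C5-C6 rises to a double bond, C9-C8 rises to a double bond, C6-C9 drops to a single bond, and N1-C7 drops to a double bond.

The saddle point and the minima on both sides were optimised at B3LYP-D3(BJ)/def2-SVP, and each other level here is a single point on those geometries. How high is the barrier, then, and how far does its value differ from level to level? The level is B3LYP-D3(BJ)/def2-SVP in the gas phase, the energies are given in electronic energy and a barrier is counted from the reactant at its lowest located minimum, unless something else is named.

Start at home, where you find a barrier of 14.3 kcal/mol at B3LYP-D3(BJ)/def2-SVP in the gas phase, in electronic energy, above the reactant at its lowest located minimum. Now change the basis set, and on the same geometries you find a barrier of 15.8 kcal/mol at B3LYP-D3(BJ)/def2-TZVP//B3LYP-D3(BJ)/def2-SVP in the gas phase, in electronic energy, above the reactant at its lowest located minimum. Now change functional and basis set alike, and you read a barrier of 17.1 kcal/mol at M06-2X/6-31G(d)//B3LYP-D3(BJ)/def2-SVP in the gas phase, in electronic energy, above the reactant at its lowest located minimum.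

And the two ends of the step? You begin with a -22.2 kcal/mol reaction energy at B3LYP-D3(BJ)/def2-SVP in the gas phase, in electronic energy, between the reactant and the product, each at its lowest located minimum. With the new basis set comes a -22.3 kcal/mol reaction energy at B3LYP-D3(BJ)/def2-TZVP//B3LYP-D3(BJ)/def2-SVP in the gas phase, in electronic energy, between the reactant and the product, each at its lowest located minimum. The remaining level gives a -24.5 kcal/mol reaction energy at M06-2X/6-31G(d)//B3LYP-D3(BJ)/def2-SVP in the gas phase, in electronic energy, between the reactant and the product, each at its lowest located minimum.

Now set each single point against the level of the geometry, in the same order. From B3LYP-D3(BJ)/def2-SVP to B3LYP-D3(BJ)/def2-TZVP//B3LYP-D3(BJ)/def2-SVP the barrier, counted from the reactant at its lowest located minimum, rises by 1.5 kcal/mol; both barriers are in electronic energy in the gas phase. And for the remaining level, from B3LYP-D3(BJ)/def2-SVP to M06-2X/6-31G(d)//B3LYP-D3(BJ)/def2-SVP the barrier, counted from the reactant at its lowest located minimum, rises by 2.8 kcal/mol; both barriers are in electronic energy in the gas phase.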